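`COC(=O)C[N+:1]([B-:2](F)(F)[CH2:4][CH:3]=[CH2:8])=[CH2:9]>>COC(=O)C[N:1]([B:2](F)F)[CH2:9][CH2:8][CH:3]=[CH2:4]`

`COC(OC)[N+:1]([B-:2](F)(F)[CH2:4][CH:3]=[CH2:8])=[CH2:9]>>COC(OC)[N:1]([B:2](F)F)[CH2:9][CH2:8][CH:3]=[CH2:4]`

The pair shown is made of two reactions of a single class: each time, from left to right as drawn, a transfer of the allyl group from boron to the imine carbon within the adduct of an allylborane with an imine, over a ring of six, giving an aminoborane.

The single change between the two structures is the group on N1: (methoxycarbonyl)methyl in the (methoxycarbonyl)methyl member, dimethoxymethyl in the dimethoxymethyl member. On the left-hand side of each reaction stands one molecule with a positive formal charge on N1 and a negative formal charge on B2. There, N1 is joined to B2 and doubly bonded to the methylene carbon C9, and B2 bears two fluorine atoms and an allyl group attached through C4, with its double bond between C3 and C8. On the right-hand side stands a neutral aminoborane, with three bonds at B2 and a four-carbon chain on N1 running C9, C8, C3, C4. In both reactions the right-hand side has the new bond C8-C9, and C4-B2 is lost. C3-C4 rises to a double bond, C8-C3 drops to a single bond, and N1-C9 drops to a single bond. On each side the varied group stands on N1, an atom whose bonds change. In the (methoxycarbonyl)methyl member a methylene carbon links N1 to the ester group, whose atoms lie further off; in the dimethoxymethyl member the carbon on N1 carries both methoxy groups.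

Both reaction energies are defined alike: the difference between the reactant and the product, each at its lowest located minimum, with the left-hand side subtracted; reaction energies are ranked with their signs, the more negative being the lower, and not ranked at 1.0 kcal/mol or less apart; gas phase and electronic energy are common to the four reaction energies; structures are not part of the comparison: reactants and products are those optimised at B3LYP-D3(BJ)/def2-SVP for both levels.

The (methoxycarbonyl)methyl member's reaction energy at B3LYP/def2-SVP amounts to -26.0 kcal/mol, the dimethoxymethyl member's to -29.0 kcal/mol: a difference of 3.0 kcal/mol, and the dimethoxymethyl member lies lower.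

At B3LYP-D3(BJ)/def2-SVP the reaction energy of the (methoxycarbonyl)methyl member is -26.1 kcal/mol and that of the dimethoxymethyl member -27.0 kcal/mol, 0.9 kcal/mol from each other: no lower member is named.

Subtracting the (methoxycarbonyl)methyl member's reaction energy from the dimethoxymethyl member's gives the energy of a formal exchange: the dimethoxymethyl member's reaction forwards, the (methoxycarbonyl)methyl member's backwards.

As the level changes, the (methoxycarbonyl)methyl member's reaction energy shifts by -0.1 kcal/mol, the dimethoxymethyl member's by +2.0 kcal/mol; the difference between the two changes by 2.1 kcal/mol, from -3.0 kcal/mol to -0.9 kcal/mol.

In this class, where 182 pairs of 134 reactions are counted, a pair's difference changes by a median of 0.6 kcal/mol, against 0.6 kcal/mol for a reaction energy alone, both as sizes; in eight pairs out of ten the change is 1.5 kcal/mol or less; a lower member can be named at B3LYP/def2-SVP in 123 pairs: at B3LYP-D3(BJ)/def2-SVP the same member is lower in 85, the other in 3, and the call is too close in 35; this pair is one of the pairs counted for the class.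

Given a further pair from this class, take the difference as it stands at B3LYP/def2-SVP and use that value at B3LYP-D3(BJ)/def2-SVP: eight pairs out of ten stay within 1.5 kcal/mol; in 85 of the 123 ranked pairs the lower member stays the same; here the difference is no steadier than a single reaction energy, whose median shift is 0.6 kcal/mol against 0.6 kcal/mol; the 1.5 kcal/mol reflects how the differences scatter, not how accurate either level is.

Carried over unchanged, this pair's difference would be off by 2.1 kcal/mol, outside the 1.5 kcal/mol allowed; the dimethoxymethyl member lies lower at B3LYP/def2-SVP, while at B3LYP-D3(BJ)/def2-SVP no lower member can be named.

How often such an estimate holds was counted on some computed cases of the class; for further cases it may hold less often.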